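`CC(=O)/[CH:8]=[N+:6](/C)[O-:1].C1COC(C[C:5]#[CH:4])O1>>CC(=O)[C@H:8]1[N:6](C)[O:1][CH:4]=[C:5]1CC1OCCO1`

`CC(=O)/[CH:8]=[N+:6](/C)[O-:1].COC(=O)CC[C:5]#[CH:4]>>COC(=O)CC[C:5]1=[CH:4][O:1][N:6](C)[C@@H:8]1C(C)=O`

Each of the two reactions drawn here, read from left to right, is a 1,3-dipolar cycloaddition of a nitrone to an alkyne.

One group is swapped between the two alkynes: the 1,3-dioxolan-2-yl member carries a 1,3-dioxolan-2-yl group where the (methoxycarbonyl)methyl member carries a (methoxycarbonyl)methyl group. The nitrone is the same molecule in both: C8 bears one hydrogen and an acetyl group and is double-bonded to N6, N6 bears a methyl group and a positive charge, and O1 on N6 bears the negative charge. Each alkyne is terminal, with a hydrogen on C4 and a methylene carbon on C5. The swapped group hangs on that methylene carbon. It is attached to neither C4 nor C5, and the methylene carbon stands between it and C5. In the 1,3-dioxolan-2-yl group, the attachment carbon lies between the two oxygens of a five-membered ring. The (methoxycarbonyl)methyl group is a second methylene carbon bearing a methyl ester.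

In both reactions two bonds form: C8-C5 and O1-C4. C8-N6 drops to a single bond, and C5-C4 drops to a double bond. Each product is a neutral five-membered ring of O1, N6, C8, C5 and C4, with a double bond between C4 and C5. C8 still has its hydrogen and acetyl group, N6 its methyl group, C4 its hydrogen, and C5 the side chain with the swapped group.

A gap is called only where it is larger than 1.0 kcal/mol; a barrier means, for both members, the height above the separated molecules; the kind of energy and the medium stay the same throughout: electronic energy, in the gas phase; no structure is optimised anew for either level: the geometries are those of B3LYP-D3(BJ)/def2-SVP.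

The 1,3-dioxolan-2-yl member comes to a barrier of 5.6 kcal/mol at B3LYP-D3(BJ)/def2-SVP, the (methoxycarbonyl)methyl member to one of 4.8 kcal/mol; at 0.8 kcal/mol apart the two are too close to call.

At ωB97M-V/def2-TZVP one finds a barrier of 11.3 kcal/mol for the 1,3-dioxolan-2-yl member and of 10.2 kcal/mol for the (methoxycarbonyl)methyl member, a gap of 1.1 kcal/mol with the (methoxycarbonyl)methyl member as the lower.

Between B3LYP-D3(BJ)/def2-SVP and ωB97M-V/def2-TZVP the two barriers move by +5.7 kcal/mol (the 1,3-dioxolan-2-yl member) and +5.4 kcal/mol (the (methoxycarbonyl)methyl member); taken as the (methoxycarbonyl)methyl member's barrier less the 1,3-dioxolan-2-yl member's, the gap is -0.8 kcal/mol at B3LYP-D3(BJ)/def2-SVP and -1.1 kcal/mol at ωB97M-V/def2-TZVP, a move of 0.3 kcal/mol.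

Among 430 counted pairs that 410 reactions of the class form, the same change of level moves a barrier by 4.8 kcal/mol in the median and a pair's gap by 0.5 kcal/mol, sizes without sign; eight of ten gaps move by 0.9 kcal/mol or less; 282 of the pairs have a gap that is called at B3LYP-D3(BJ)/def2-SVP: at ωB97M-V/def2-TZVP the order is kept in 232 of these, turned round in 1 and too close to call in 49; this pair is among those counted.

For a further pair of this class, the gap at B3LYP-D3(BJ)/def2-SVP carries over to ωB97M-V/def2-TZVP as it is, within 0.9 kcal/mol in eight cases of ten; a barrier by itself moves by 4.8 kcal/mol in the median, at least twice as far as a gap (0.5 kcal/mol); how true either level is lies outside these numbers.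

This pair's gap moves by 0.3 kcal/mol, within the allowance of 0.9 kcal/mol; and an order that cannot be called at B3LYP-D3(BJ)/def2-SVP is called at ωB97M-V/def2-TZVP: the lower barrier is the (methoxycarbonyl)methyl member's.

How often such an estimate holds was counted on some computed cases of the class; for further cases it may hold less often.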